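`C1CCC(/[CH:3]=[CH:2]\[CH2:4][O:6][C:8]#[N:5])C1>>C1CCC([C@@H:3]([N:5]=[C:8]=[O:6])[CH:2]=[CH2:4])C1`

`c1cc(/[CH:3]=[CH:2]\[CH2:4][O:6][C:8]#[N:5])co1>>c1cc([C@@H:3]([N:5]=[C:8]=[O:6])[CH:2]=[CH2:4])co1`

Taken from left to right as drawn, the one reaction is a [3,3]-sigmatropic rearrangement of an allylic cyanate or thiocyanate to an isocyanate or isothiocyanate and so is the other.

The cyclopentyl member and the 3-furyl member share one reacting chain, which on the left-hand side of each reaction runs C3, C2, C4, O6, C8, N5: a carbon-carbon double bond between C3 and C2, a methylene carbon C4, and a cyanate oxygen O6 carrying C8, which is triply bonded to N5. On the right-hand side of each stands an isocyanate, with N5 bound to C3, and C2 and C4 forming a terminal vinyl group on C3. The new bond is N5-C3, and O6-C4 is lost. Between the two sides, C2-C3 drops to a single bond, C4-C2 rises to a double bond, C8-O6 rises to a double bond, and N5-C8, triple on the left-hand side, is double on the right-hand side. The one group that differs is the substituent on C3. In the cyclopentyl member it is a saturated ring of five carbons, and in the 3-furyl member a furan ring joined through a carbon that carries no bond to the ring oxygen. On each side the group stands on C3, itself an atom whose bonds change: on the left-hand side C3 is an alkene carbon, and on the right-hand side it holds N5 and the vinyl group.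

Neither the level nor the medium changes: each number is a reaction energy at B3LYP-D3(BJ)/def2-SVP in the gas phase; neither kind of energy has structures of its own: structures and harmonic frequencies are those of B3LYP-D3(BJ)/def2-SVP; one definition serves both members: right-hand side less left-hand side, taken between the reactant and the product, each at its lowest located minimum; two reaction energies within 1.0 kcal/mol of each other are too close to call; otherwise the more negative one is named as the lower; free energy is meant at 298.15 K, with each molecule as an ideal gas at 1 atm.

Taken in electronic energy, the reaction energy is -30.2 kcal/mol in the cyclopentyl member's case and -25.9 kcal/mol in the 3-furyl member's; the two differ by 4.3 kcal/mol, with the cyclopentyl member the lower.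

The reaction energies in free energy are -28.6 kcal/mol (the cyclopentyl member) and -27.4 kcal/mol (the 3-furyl member), so that the cyclopentyl member lies 1.2 kcal/mol lower.

The difference, the 3-furyl member's reaction energy less the cyclopentyl member's, is itself a reaction energy: that of a formal exchange, the 3-furyl member's reaction run forwards and the cyclopentyl member's run backwards.

On going from electronic energy to free energy the reaction energy of the cyclopentyl member shifts by +1.6 kcal/mol, the one of the 3-furyl member by -1.5 kcal/mol; the difference between the two changes by 3.1 kcal/mol, from +4.3 kcal/mol to +1.2 kcal/mol.

Within the class (205 counted pairs from 147 reactions), a reaction energy shifts by 0.6 kcal/mol in the median, a difference by 0.7 kcal/mol (sizes only); eight in ten differences change by 1.3 kcal/mol at most; of 151 pairs with a lower member in electronic energy, that member is still the lower in free energy in 121, the other one in none, and the call is too close in 30; this pair is part of that count.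

On a further pair from this class, take the difference in free energy to be its value in electronic energy: within 1.3 kcal/mol of that value eight times out of ten; in 121 of the 151 ranked pairs the lower member stays the same; here the difference is no steadier than a single reaction energy, whose median shift is 0.6 kcal/mol against 0.7 kcal/mol; the counts compare one setting with the other and give no verdict on the harmonic treatment.

In this pair the difference changes by 3.1 kcal/mol, outside the rule's 1.3 kcal/mol; the cyclopentyl member stays the lower member, in electronic energy and in free energy.

How often such an estimate holds was counted on some computed cases of the class; for further cases it may hold less often.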